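`C[C:8](c1c(F)c(F)c(F)c(F)c1F)=[CH2:1].C[C:3](=[O:7])[O:2][OH:10]>>C[C@:8]1(c2c(F)c(F)c(F)c(F)c2F)[CH2:1][O:10]1.C[C:3]([OH:7])=[O:2]`

`C[C:8](c1ccccc1Cl)=[CH2:1].C[C:3](=[O:7])[O:2][OH:10]>>C[C@:8]1(c2ccccc2Cl)[CH2:1][O:10]1.C[C:3]([OH:7])=[O:2]`

Taken from left to right as drawn, the one reaction is an epoxidation of an alkene by a peracid (the Prilezhaev reaction) and so is the other.

The single change between the two structures is the aryl ring on C8: the pentafluorophenyl member carries a ring with fluorine on all five open positions, the 2-chlorophenyl member a ring with one chlorine on the carbon next to the point of attachment. On the left-hand side of each reaction stand two molecules. One is an alkene with a double bond between C8 and the methylene carbon C1. The other is the peracid, where C3 holds O7 by a double bond and O2 by a single bond, and the chain runs on from O2 to O10 and from O10 to H10. The right-hand side also holds two molecules: an epoxide, which is a three-membered ring, and acetic acid. C1, C8 and O10 make up that ring, and the acid has the former H10 on O7. In both reactions C1-O10, C8-O10 and H10-O7 form. O10-H10 and O10-O2 break. C1-C8 drops to a single bond. O2-C3 rises to a double bond. C3-O7 drops to a single bond. On both sides the changed ring stands directly on C8, an atom whose bonds change; on the left-hand side C8 is an alkene carbon, on the right-hand side a ring carbon of the epoxide. The fluorines and the chlorine stand further off, on that aryl ring.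

Neither the kind of energy nor the level changes: each number is an electronic reaction energy at B3LYP-D3(BJ)/def2-SVP; the same structures, those optimised in the gas phase, are used in both media; either member's reaction energy is a difference between the separate, relaxed molecules of the two sides: right-hand side less left-hand side; lower means further towards the negative; at 1.0 kcal/mol or less apart, two reaction energies are too close to call. The pentafluorophenyl member's reaction energy in the gas phase amounts to -47.7 kcal/mol, the 2-chlorophenyl member's to -50.2 kcal/mol; the two differ by 2.5 kcal/mol, with the 2-chlorophenyl member the lower. Taken in a conductor-like polarizable continuum model of acetonitrile, the reaction energy is -50.3 kcal/mol in the pentafluorophenyl member's case and -52.0 kcal/mol in the 2-chlorophenyl member's: a difference of 1.7 kcal/mol, and the 2-chlorophenyl member lies lower. The difference, the 2-chlorophenyl member's reaction energy less the pentafluorophenyl member's, is what a formal exchange would cost or give: the 2-chlorophenyl member's reaction forwards together with the pentafluorophenyl member's backwards. On going from the gas phase to the conductor-like model of acetonitrile the reaction energy of the pentafluorophenyl member shifts by -2.6 kcal/mol, the one of the 2-chlorophenyl member by -1.8 kcal/mol; the difference was -2.5 kcal/mol and becomes -1.7 kcal/mol: a change of 0.8 kcal/mol. From 412 reactions of this class 570 pairs were formed and counted: the median sizes are 2.7 kcal/mol for the shift of a reaction energy and 0.3 kcal/mol for the change of a difference; in eight pairs out of ten the change stays at 0.8 kcal/mol or less; ranking is possible in the gas phase for 314 pairs: in the conductor-like model of acetonitrile the ranking comes out the same in 288, opposite in none, too close to call in 26; this pair is part of that count. Looking ahead to the next pair of this class, take the difference as it stands in the gas phase and use that value in the conductor-like model of acetonitrile: eight pairs out of ten stay within 0.8 kcal/mol; the lower member stays the lower in 288 of 314 pairs that can be ranked; the 0.3 kcal/mol of a difference compares with 2.7 kcal/mol for a reaction energy on its own: at least double; the 0.8 kcal/mol reflects how the differences scatter, not how accurate the continuum model is. In this pair the difference changes by 0.8 kcal/mol, within the rule's 0.8 kcal/mol; the ranking is the same both times: the 2-chlorophenyl member lies lower in the gas phase and in the conductor-like model of acetonitrile.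

How often such an estimate holds was counted on some computed cases of the class; for further cases it may hold less often.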